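`CO[C:9]([CH:3]=[CH2:5])=[CH2:1].C[C:8](c1ccccc1)=[S:7]`

Before any energy, I look at what sits where. On the four-carbon diene, a methoxy group sits on C9, right next to the methylene end C1. The other methylene end, C5, is joined to C3, which carries a single hydrogen. On the sulfur compound, C8 carries a methyl group and a phenyl ring and is double-bonded to S7. The step as drawn is `CO[C:9]([CH:3]=[CH2:5])=[CH2:1].C[C:8](c1ccccc1)=[S:7]>>CO[C:9]1=[CH:3][CH2:5][S:7][C@:8](C)(c2ccccc2)[CH2:1]1`.

The step drawn here, read from left to right, is a hetero-Diels-Alder reaction of a diene with a thiocarbonyl compound. Reading the drawing, C1-C8 forms and C5-S7 forms. C8-S7 drops to a single bond, C1-C9 drops to a single bond, C3-C5 drops to a single bond, and C9-C3 rises to a double bond. The product ring holds six atoms, sulfur among them. The transition state is endo.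

How high is the climb to that saddle point? From which starting point is the height counted? And how much of the number belongs to the method chosen?

For the numbers that follow, the level is ωB97M-V/def2-TZVP//B3LYP-D3(BJ)/def2-SVP in the gas phase, the energies are given in electronic energy and a barrier is counted from the separated molecules, unless something else is named. The climb comes out as a barrier that comes to 11.1 kcal/mol above the separated molecules, in electronic energy at ωB97M-V/def2-TZVP//B3LYP-D3(BJ)/def2-SVP in the gas phase. The path itself begins at the complex of the two partners, a starting point of its own. From there the calculation has a barrier that comes to 15.2 kcal/mol above the complex of the two partners, in electronic energy at ωB97M-V/def2-TZVP//B3LYP-D3(BJ)/def2-SVP in the gas phase.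

How far apart do the two starting points lie with the method that made the geometries? Counted from the complex of the two partners the barrier in electronic energy at B3LYP-D3(BJ)/def2-SVP in the gas phase is 5.7 kcal/mol higher than counted from the separated molecules. One caution: in a basis of this size each partner borrows the other's basis functions once the two are close, which lowers the complex and the transition state by a few kcal/mol against the separated molecules (basis-set superposition).

Next I keep the structures and swap the method. Level after level on the same structures (the saddle point and the minima on both sides, from B3LYP-D3(BJ)/def2-SVP), the barrier in electronic energy above the separated molecules in the gas phase reads 4.5 kcal/mol at B3LYP-D3(BJ)/def2-SVP, 4.3 kcal/mol at B3LYP-D3(BJ)/6-31G(d), 2.9 kcal/mol at PBE0-D3(BJ)/def2-SVP and 11.1 kcal/mol at ωB97M-V/def2-TZVP. Taken one at a time, set against B3LYP-D3(BJ)/def2-SVP, B3LYP-D3(BJ)/6-31G(d)//B3LYP-D3(BJ)/def2-SVP moves the barrier, counted from the separated molecules, by 0.2 kcal/mol: the two values count as about the same; both barriers are in electronic energy in the gas phase. In the same way, set against B3LYP-D3(BJ)/def2-SVP, PBE0-D3(BJ)/def2-SVP//B3LYP-D3(BJ)/def2-SVP lowers the barrier, counted from the separated molecules, by 1.6 kcal/mol; both barriers are in electronic energy in the gas phase.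

Last comes the solvent, a choice that is mine to make. At B3LYP-D3(BJ)/def2-SVP, in electronic energy, a conductor-like polarizable continuum model of acetonitrile in place of the gas phase moves the barrier, counted from the separated molecules, by 0.3 kcal/mol: the two values count as about the same. With the other model for that solvent, at B3LYP-D3(BJ)/def2-SVP, in electronic energy, the SMD (solvation model based on density) continuum model of acetonitrile in place of the gas phase moves the barrier, counted from the separated molecules, by 0.7 kcal/mol: the two values count as about the same. Turning to the second solvent, at B3LYP-D3(BJ)/def2-SVP, in electronic energy, a conductor-like polarizable continuum model of toluene in place of the gas phase moves the barrier, counted from the separated molecules, by 0.2 kcal/mol: the two values count as about the same. And with the other model for it, at B3LYP-D3(BJ)/def2-SVP, in electronic energy, the SMD (solvation model based on density) continuum model of toluene in place of the gas phase raises the barrier, counted from the separated molecules, by 1.1 kcal/mol.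

What remains is where the step leads: the ring with the methoxy group on its double bond. The step has a -26.6 kcal/mol reaction energy between the minima at the two ends of the path, in electronic energy at ωB97M-V/def2-TZVP//B3LYP-D3(BJ)/def2-SVP in the gas phase. The path shows a -21.7 kcal/mol reaction energy between the minima at the two ends of the path, in electronic energy at B3LYP-D3(BJ)/def2-SVP in the gas phase.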